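The question is how far along its path the saddle point of this step lies, and whether the step goes with its class.

Read from the left side of `C[Si:5](C)(C)[N:2](c1cccc([N+](=O)[O-])c1)[CH:3]=[O:7]>>C[Si:5](C)(C)[O:7]/[CH:3]=[N:2]/c1cccc([N+](=O)[O-])c1`, N2 bears three groups: the trimethylsilyl group through Si5, the aryl ring through one ring carbon, and the formyl group through C3. Si5 carries three methyl groups beside its bond to N2. C3 carries one hydrogen and a double bond to O7, so O7 is a terminal oxygen with C3 as its one neighbour. The aryl ring on N2 is a benzene ring with a nitro group meta to the carbon that bears N2. The reactant is thus a formamide whose nitrogen has no hydrogen: the trimethylsilyl group and the aryl ring take those two places. On the right side, the chain runs from Si5 to O7, from O7 to C3, and from C3 through a double bond to N2, and N2 still bears the aryl ring.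

As drawn, from left to right, this step is a 1,3-shift of a silyl group from nitrogen to oxygen.

One bond forms and one breaks: Si5-O7 forms, and Si5-N2 breaks. Within the chain between them, N2-C3 rises to a double bond, and C3-O7 drops to a single bond. The reacting atoms are therefore Si5, N2, C3 and O7. Si5 is the one atom that changes its partner. It is bonded to N2 on the left and to O7 on the right, and it has four neighbours on each side. C3 stays bonded to both N2 and O7, and it has three neighbours on each side. N2 goes from three neighbours to two, and O7 goes from one neighbour to two. The three methyl groups stay on Si5, the hydrogen stays on C3, and the aryl ring stays on N2. The nitro group is untouched: its nitrogen bears the drawn plus charge and one of its oxygens the drawn minus charge on both sides, and these are the only formal charges in either structure.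

A bond's progress is the share made of its change in Wiberg bond order from end to end of the path; the energies, electronic, in the gas phase, at B3LYP-D3(BJ)/def2-SVP, count from the minimum at the reactant end of the path. This step's barrier is 20.1 kcal/mol and its reaction energy +1.7 kcal/mol. At the saddle point Si5-O7 measures 2.06 Å (bond order 0.36) and Si5-N2 measures 2.09 Å (bond order 0.42). The 46 steps of its class, computed alike, have a median of 51% for how far the two forming and breaking bonds have come at the saddle point, and eight of ten lie between 48% and 55%; here it is 47% on the mean: this step lies at the lower edge of that span, within a point of its end. Of these steps the half with a reaction energy of +9.2 kcal/mol or under has its saddle points at a median of 49%, the other half at 53%: in this class the bonds have come less far at the saddle points of the less uphill steps; this step is of the less uphill half. Its class beside two others computed alike, in the order of their median reaction energies; each gives that median and the median of how far the bonds have come at the saddle points: 223 steps of the kind a 1,3-dipolar cycloaddition of a nitrone to an alkyne: -43.3 kcal/mol, 31%; 54 steps of the kind a ring closure of an alpha-diazoimine to a 1,2,3-triazole: -22.4 kcal/mol, 20%; this step's own class, 46 steps: +9.2 kcal/mol, 51%. On a next step of this step's class allow for 4 points to either side of the class's median: eight of ten or more of its steps lie within that; less far the less uphill that next step is.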